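`CC[C:9]#[N+:2][O-:8].C[C:1]1=[CH:4]CCC1=O`

On seeing the structures, the forecaster thought of a three-atom unit closing onto a carbon-carbon double bond to give a new five-membered ring fused to the existing one. The forecaster reasoned that the carbonyl group should pull electron density away from C4. It reasoned that the carbon end of the three-atom unit would therefore reach C4 readily. The bond from oxygen to C1 was expected to trail, since the forecaster judged C1 hard to reach and mistook the oxygen end for the weaker nucleophile, though in a nitrile oxide such as this the oxygen is the nucleophilic end and the carbon the electrophilic one. From this the forecaster inferred two unequal distances at the saddle point.

How high would the barrier be? The forecaster argued that the carbonyl-bearing alkene should, on the same mistaken premise, be a good match for the carbon end, and that the three substituents on the double bond and the quaternary centre to be built would add to the cost. It reasoned that a harmonic free energy would carry a further penalty even when counted from the complex. And the look of the transition state? The forecaster pictured both new bonds as still long, and it pictured the three-atom unit as still close to linear, so an early saddle point was expected.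

Who is who comes before any number: partner A is `CC[C:9]#[N+:2][O-:8]`, which bears N2, O8 and C9, and partner B is `C[C:1]1=[CH:4]CCC1=O`, which bears C1 and C4. As drawn, `CC[C:9]#[N+:2][O-:8].C[C:1]1=[CH:4]CCC1=O>>CC[C:9]1=[N:2][O:8][C@@:1]2(C)C(=O)CC[C@@H:4]12` needs two new bonds. C9-C4 forms and O8-C1 forms, and with N2 these atoms make up the new ring of `CCC1=NO[C@@]2(C)C(=O)CC[C@@H]12`.

Where does the carbon-carbon contact stand at the saddle point? The optimised structure has C9-C4 at 2.13 Å at the transition state, against C9-C4 at 1.51 Å at the product end of the path. On this distance, the blind forecast of 2.15 Å for C9-C4 at the transition state came out 0.02 Å too long, which counts as a hit.

What of the contact to oxygen? Here the same structure shows O8-C1 at 2.42 Å, and the bond ends as O8-C1 at 1.47 Å at the product end of the path. The blind forecast of 2.45 Å for O8-C1 at the transition state came out 0.03 Å too long, which counts as a hit.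

How far have the bonds changed? A convention is needed for that: the charges are IAO charges and the bond orders are of Wiberg's kind, in the IAO basis, at B3LYP-D3(BJ)/def2-SVP. In these terms C9-C4 has covered 33% of the way to its product bond order at the transition state, and O8-C1 has covered 19% of the way to its product bond order. As for the sequence, along the path O8-C1 lags behind C9-C4, and the path runs in one stage. For the pair, the two forming bonds have made 26% of their change in bond order on average at the transition state. Regarding the place of the saddle point on the path, the blind forecast that the transition state would be early holds: this is an early transition state.

What does it cost to bring each partner into its shape at the saddle point? The energies need their convention: unless something else is named, an energy here is a free energy (harmonic, 1 atm) at ωB97M-V/def2-TZVP on geometries from B3LYP-D3(BJ)/def2-SVP in the gas phase, and a barrier is counted from the complex of the two partners. Split into the parts of the two molecules, the electronic distortion energy of partner A at B3LYP-D3(BJ)/def2-SVP in the gas phase, 17.9 kcal/mol, is larger than that of partner B, 6.2 kcal/mol. Against these costs stands an electronic interaction energy of -15.5 kcal/mol between the two distorted partners at the transition state at B3LYP-D3(BJ)/def2-SVP in the gas phase.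

How high is the climb from the complex? The geometry's own method yields a barrier of 18.5 kcal/mol in free energy (harmonic, 1 atm) above the complex of the two partners at B3LYP-D3(BJ)/def2-SVP in the gas phase. The reference method returns a barrier of 22.3 kcal/mol in free energy (harmonic, 1 atm) above the complex of the two partners at ωB97M-V/def2-TZVP//B3LYP-D3(BJ)/def2-SVP in the gas phase. For the height, the blind forecast of 18.0 kcal/mol for the barrier in free energy (harmonic, 1 atm) above the complex of the two partners at ωB97M-V/def2-TZVP//B3LYP-D3(BJ)/def2-SVP in the gas phase came out 4.3 kcal/mol too low.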